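Bonds to make and break, for `N#Cc1cccc([C:9]#[CH:1])c1.C[S:5][OH:6]>>C[S@:5](/[CH:1]=[CH:9]/c1cccc(C#N)c1)=[O:6]`: C9-H6 and C1-S5 form, O6-H6 breaks. The step drawn here, read from left to right, is a syn addition of a sulfenic acid to an alkyne over five centres, giving the vinyl sulfoxide.

Reading the atoms: C1 is the terminal alkyne carbon, still carrying its own hydrogen, and C9 is the alkyne carbon bonded to the benzene ring, which has the cyano group meta to it. S5 holds the methyl group and O6, and O6 holds H6. So H6 travels from O6 to C9, and S5 lands on C1. C9-C1 is drawn triple on the left and double on the right. In the drawn product, S5 and the benzene ring lie on opposite sides of that double bond, so S5 and H6 share a side. O6 stays on S5 as the sulfoxide oxygen, with S5-O6 drawn single on the left and double on the right.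

The saddle point and the minima on both sides were optimised at B3LYP-D3(BJ)/def2-SVP. M06-2X/6-31G(d) and PBE0-D3(BJ)/def2-SVP are single points on those geometries. What does going from the geometry's own level to each of these two do to the barrier? And how high is the barrier at each of the three?

For the energies, what follows is electronic energy at B3LYP-D3(BJ)/def2-SVP in the gas phase, with each barrier counted from the separated molecules, wherever nothing else is named. Take the two single-point levels in the order just named. In electronic energy in the gas phase, the change from B3LYP-D3(BJ)/def2-SVP to M06-2X/6-31G(d)//B3LYP-D3(BJ)/def2-SVP raises the barrier, counted from the separated molecules, by 5.2 kcal/mol. In electronic energy in the gas phase, the change from B3LYP-D3(BJ)/def2-SVP to PBE0-D3(BJ)/def2-SVP//B3LYP-D3(BJ)/def2-SVP lowers the barrier, counted from the separated molecules, by 2.8 kcal/mol.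

Now the heights for this one saddle point: the barrier in electronic energy above the separated molecules in the gas phase, always with the saddle point and the minima on both sides as optimised at B3LYP-D3(BJ)/def2-SVP, comes to 8.7 kcal/mol at B3LYP-D3(BJ)/def2-SVP, 13.9 kcal/mol at M06-2X/6-31G(d) and 5.9 kcal/mol at PBE0-D3(BJ)/def2-SVP.

Next, the product side, `C[S@@](=O)/C=C/c1cccc(C#N)c1`, in the same order of levels. The calculation gives a reaction energy that comes to -26.7 kcal/mol in electronic energy between the separate, relaxed molecules of the two sides at B3LYP-D3(BJ)/def2-SVP in the gas phase. Next comes a reaction energy that comes to -26.3 kcal/mol in electronic energy between the separate, relaxed molecules of the two sides at M06-2X/6-31G(d)//B3LYP-D3(BJ)/def2-SVP in the gas phase. The last entry is a reaction energy that comes to -31.3 kcal/mol in electronic energy between the separate, relaxed molecules of the two sides at PBE0-D3(BJ)/def2-SVP//B3LYP-D3(BJ)/def2-SVP in the gas phase.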